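`C=C[C:5]#[N+:6][O-:8].CN(c1ccccc1)[C:9]#[N:3]>>C=C[c:5]1[n:6][o:8][c:9](N(C)c2ccccc2)[n:3]1`

`C=C[C:5]#[N+:6][O-:8].CCN(C)[C:9]#[N:3]>>C=C[c:5]1[n:6][o:8][c:9](N(C)CC)[n:3]1`

The two reactions shown share their class: either one, taken from left to right as drawn, is a 1,3-dipolar cycloaddition of a nitrile oxide to a cyano group.

Both members start from the same nitrile oxide, with a vinyl group on C5 of the chain C5, N6, O8. In both, it meets a cyano group, C9 triple-bonded to N3, with C9 attached to an amine nitrogen that carries a methyl group. So each left-hand side holds two molecules, and each right-hand side holds one: a five-membered ring of C5, N6, O8, C9 and N3.

Reading one side against the other, the ring has two bonds that the left-hand side lacks: C5-N3 forms and O8-C9 forms. What is gone are the two triple bonds: the atom pairs C5 and N6, and N3 and C9, are triple-bonded on the left-hand side and are neighbours in the ring on the right-hand side. The plus charge on N6 and the minus charge on O8 are gone too, and the product is drawn with no formal charges.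

The one group that changes sits on the amine nitrogen: the phenyl member has a phenyl group there, the ethyl member an ethyl group. On the left-hand side, that nitrogen is bonded to C9 of the cyano group. On the right-hand side, it is bonded to C9 of the ring. On both sides, the group stands on none of the atoms whose bonds change, and the amine nitrogen lies between it and C9.

A reaction energy is, for both members, the difference between the separate, relaxed molecules of the two sides, left-hand side subtracted from right-hand side; reactants and products keep the structures optimised at B3LYP-D3(BJ)/def2-SVP, at whichever level their energy is computed; reaction energies are ranked with their signs, the more negative being the lower, and not ranked at 1.0 kcal/mol or less apart; only the level changes; the reaction energies stay electronic and in the gas phase.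

At M06-2X/def2-TZVP, -61.6 kcal/mol is computed as the reaction energy of the phenyl member, -65.5 kcal/mol as that of the ethyl member, so that the ethyl member lies 3.9 kcal/mol lower.

The phenyl member's reaction energy at ωB97M-V/def2-TZVP amounts to -66.2 kcal/mol, the ethyl member's to -69.9 kcal/mol: a difference of 3.7 kcal/mol, and the ethyl member lies lower.

The difference, the ethyl member's reaction energy less the phenyl member's, is itself a reaction energy: that of a formal exchange, the ethyl member's reaction run forwards and the phenyl member's run backwards.

Between M06-2X/def2-TZVP and ωB97M-V/def2-TZVP the shifts in reaction energy are -4.6 kcal/mol for the phenyl member, -4.4 kcal/mol for the ethyl member: the difference goes from -3.9 kcal/mol to -3.7 kcal/mol, a change of 0.2 kcal/mol.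

In this class, where 60 pairs of 45 reactions are counted, a pair's difference changes by a median of 0.5 kcal/mol, against 3.9 kcal/mol for a reaction energy alone, both as sizes; in eight pairs out of ten the change is 1.3 kcal/mol or less; a lower member can be named at M06-2X/def2-TZVP in 39 pairs: at ωB97M-V/def2-TZVP the same member is lower in 38, the other in none, and the call is too close in 1; this pair is part of that count.

Given a further pair from this class, the difference at ωB97M-V/def2-TZVP can be put equal to the one at M06-2X/def2-TZVP, a rule that is off by 1.3 kcal/mol or less eight times out of ten; in 38 of the 39 ranked pairs the lower member stays the same; the 0.5 kcal/mol of a difference compares with 3.9 kcal/mol for a reaction energy on its own: at least double; the counts compare one setting with the other and give no verdict on either level.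

In this pair the difference changes by 0.2 kcal/mol, within the rule's 1.3 kcal/mol; the ranking is the same both times: the ethyl member lies lower at M06-2X/def2-TZVP and at ωB97M-V/def2-TZVP.

How often such an estimate holds was counted on some computed cases of the class; for further cases it may hold less often.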